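`C/[C:9]([N:1]=[N+:3]=[N-:7])=[N:8]\c1ccc(C=O)cc1`

The bond to make is N8-N7, and no bond has to break in `C/[C:9]([N:1]=[N+:3]=[N-:7])=[N:8]\c1ccc(C=O)cc1>>C[c:9]1[n:1][n:3][n:7][n:8]1-c1ccc(C=O)cc1`. The step drawn here, read from left to right, is an azide-tetrazole ring closure.

Reading the left side for myself: C9 carries a methyl group, a double bond to N8 and a single bond to N1. N1, N3 and N7 form the azide chain, with the formal plus on N3 and the formal minus on N7. N8 carries a benzene ring, and that ring has an aldehyde group para to N8. N7 is the open end of the chain and N8 is the nitrogen on the other arm of C9, so joining them closes a ring. The right side is `Cc1nnnn1-c1ccc(C=O)cc1`: a five-membered ring of one carbon and four nitrogens, with the methyl group on the carbon and the benzene ring on a nitrogen. The aldehyde group looks the same on both sides.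

C9-N1, N8-C9 and N3-N7 link the same atoms on both sides of the arrow, yet they belong on the list of what changes. Note for later: the bond orders are of Wiberg's kind, in the IAO basis. By that computed measure those bonds change as well, though N3-N7 stays double in the product's Kekulé form, where C9-N1 rises to a double bond and N8-C9 and N1-N3 drop to single bonds.

What I want to pin down: in how many stages do the bonds change? Where on the path does the saddle point lie? How far has N8-N7 come there, and where does it reach the middle of its change? How high is the climb from the reactant end? And where does the energy stand near the close of the stretch in which the bonds change, measured against the two ends?

Energies from here on: unless something else is named, an energy here is an electronic energy at B3LYP-D3(BJ)/def2-SVP in the gas phase, and a barrier is counted from the minimum at the reactant end of the path.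

Start with the shape of the path. Along the path the bonds change in one stage.

Next, the place of the saddle point in that stretch. The transition state lies at 34% of the stretch of the path in which the bonds change. Judged by how far the bond changes have come, the transition state is early.

Now the molecule at that saddle point: watch the gap between N8 and N7, the pair that ends up bonded. 34% into the stretch of the path in which the bonds change, the electronic energy at B3LYP-D3(BJ)/def2-SVP in the gas phase stands at 14.8 kcal/mol above the minimum at the reactant end of the path; N8-N7 is 2.14 Å long (bond order 0.34).

How high is the climb, counted as a barrier? The calculation puts the step at a 14.8 kcal/mol barrier in electronic energy above the minimum at the reactant end of the path at B3LYP-D3(BJ)/def2-SVP in the gas phase. Beside it stands a 15.5 kcal/mol barrier in electronic energy above the minimum at the reactant end of the path at ωB97M-V/def2-TZVP//B3LYP-D3(BJ)/def2-SVP in the gas phase.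

Where does the new bond reach the middle of its change? N8-N7 reaches half of its change at 59% of the stretch of the path in which the bonds change.

Then look at N8 and N7 once more, near the close of the stretch. 98% into the stretch of the path in which the bonds change, the electronic energy at B3LYP-D3(BJ)/def2-SVP in the gas phase stands at 4.0 kcal/mol below the minimum at the reactant end of the path; N8-N7 is 1.44 Å long (bond order 1.10). At 98% of that stretch the path is not yet at its end: the energy there lies 5.9 kcal/mol above the minimum at the product end of the path. The step has a -9.9 kcal/mol reaction energy in electronic energy between the minima at the two ends of the path at B3LYP-D3(BJ)/def2-SVP in the gas phase.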